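The forecaster thought first of a methoxy group that changes places within one molecule. The reactant `CC(C)/[C:2](C)=[N:5]/[CH2:4][O:1]C` carries the methoxy oxygen O1 on the methylene carbon C4, and C4 is joined through the nitrogen N5 to the carbon C2, which bears a methyl group and an isopropyl group. In the product `CC(C)[C:2](C)([N:5]=[CH2:4])[O:1]C` the oxygen stands on C2. As drawn, C2-O1 forms and C4-O1 breaks. The double bond between carbon and nitrogen moves as well: C2-N5 drops to a single bond, and C4-N5 rises to a double bond. The reacting atoms O1, C4, N5 and C2 make a ring of four atoms at the transition state.

The forecaster reasoned that a shift through such a four-centre arrangement would be electronically disfavoured if all bonds changed smoothly as one. It therefore expected the transition state to separate charge, with the departing oxygen group pictured as an alkoxide kept close by a cation spread over C4, N5 and C2. The forecaster argued that the alkyl groups on C2 and the lone pair of the nitrogen would support the positive charge. It reasoned that a medium without any solvent would make such a separation of charge costly, so that the barrier should lie above that of a simple pericyclic shift. For the geometry, the forecaster pictured a migrating group poised between two carbon atoms. It expected the new bond to the fully substituted C2 to be the longer of the two, and the bond to the unsubstituted methylene carbon C4 to be the shorter. The forecaster thought that the product would lie somewhat above the reactant, and it judged that the migrating group would all the same stand midway between both ends, so that the position of the transition state should be central.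

The geometry of the optimised saddle point comes before any energy. On the side of the new bond, the oxygen stands at a C2-O1 distance of 2.09 Å at the transition state, and in the finished product the same pair of atoms shows a C2-O1 distance of 1.43 Å at the product end of the path. For this contact, the blind forecast of 2.05 Å for C2-O1 at the transition state came out 0.04 Å too short, which counts as a hit. The old bond starts from a C4-O1 distance of 1.40 Å at the reactant end of the path, and the saddle point has a C4-O1 distance of 2.00 Å at the transition state. The forecast of 1.95 Å for C4-O1 came out 0.05 Å too short, which counts as a hit. The vibration that carries the molecule across the saddle point has a single imaginary frequency of 487i cm-1.

How far each bond has come is a matter of bond orders, for which a convention is needed: charges are IAO charges and bond orders are Wiberg bond orders in the IAO basis, at B3LYP-D3(BJ)/def2-SVP. The two bonds to oxygen show a C2-O1 bond order of 0.38 at the transition state and a C4-O1 bond order of 0.43. Within the chain of C2, N5 and C4 the calculation finds a C2-N5 bond order of 1.34 and a C4-N5 bond order of 1.48. Counted as progress, the two forming and breaking bonds have made 49% of their change in bond order on average. Concerning the place of the saddle point on the path, the blind forecast that the transition state would be central holds: the saddle point is central. Over the whole path, along the path the bonds change in one stage.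

The atomic charges can be followed from the reactant to the saddle point. The oxygen O1 goes from a charge of -0.38 e on O1 at the reactant end of the path to a charge of -0.50 e on O1 at the transition state. The carbon C2 goes from a charge of 0.18 e on C2 at the reactant end of the path to a charge of 0.33 e on C2 at the transition state.

There remains the question of how high the saddle point lies, and with it the convention for the energies: energies are given in electronic energy at M06-2X/def2-TZVP//B3LYP-D3(BJ)/def2-SVP in the gas phase, unless something else is named, and a barrier is counted from the minimum at the reactant end of the path. The two ends of the path are separated by a 3.0 kcal/mol reaction energy in electronic energy between the minima at the two ends of the path at M06-2X/def2-TZVP//B3LYP-D3(BJ)/def2-SVP in the gas phase. The geometry level itself yields a barrier of 60.4 kcal/mol in electronic energy above the minimum at the reactant end of the path at B3LYP-D3(BJ)/def2-SVP in the gas phase. A second functional on the same structures returns a barrier of 64.2 kcal/mol in electronic energy above the minimum at the reactant end of the path at ωB97M-V/def2-TZVP//B3LYP-D3(BJ)/def2-SVP in the gas phase. The third value is a barrier of 68.7 kcal/mol in electronic energy above the minimum at the reactant end of the path at M06-2X/def2-TZVP//B3LYP-D3(BJ)/def2-SVP in the gas phase. On the height of this climb, the blind forecast of 38.0 kcal/mol for the barrier in electronic energy above the minimum at the reactant end of the path at M06-2X/def2-TZVP//B3LYP-D3(BJ)/def2-SVP in the gas phase came out 30.7 kcal/mol too low.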